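Start with what sits on the reacting atoms in `Cl[C:6]#[N+:7][O-:2].O=C1C=C(Br)C(=O)[CH:9]=[CH:4]1>>O=C1C=C(Br)C(=O)[C@@H:9]2[O:2][N:7]=[C:6](Cl)[C@H:4]12`. The step drawn here, read from left to right, is a 1,3-dipolar cycloaddition of a nitrile oxide to an alkene.

What do you find on the left? The nitrile oxide `Cl[C:6]#[N+:7][O-:2]` is a chain of three atoms, C6, N7 and O2. C6 carries a chlorine atom and is joined to N7 by a triple bond. N7 bears a formal positive charge, and O2, the end of the chain, bears a formal negative charge.

And its partner? `O=C1C=C(Br)C(=O)[CH:9]=[CH:4]1` is a six-membered ring with two carbonyl groups and a bromine atom on one ring carbon. The alkene that reacts is the double bond C4-C9. C4 and C9 each carry one hydrogen, and each is bonded to a carbonyl carbon. What tells these two ends apart? The carbonyl group beside C9 has the bromine-bearing carbon as its other ring neighbour, whereas the carbonyl group beside C4 has a ring carbon bearing hydrogen there.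

Which bonds change? Two bonds form: the new bond C6-C4 links the carbon end of the chain to one alkene carbon, and the new bond O2-C9 links the oxygen end to the other. The triple bond C6-N7 drops to a double bond, and C4-C9 drops to a single bond. The ring's other double bond, the one holding the bromine, stays as drawn.

What is new in the product `O=C1C=C(Br)C(=O)[C@@H:9]2[O:2][N:7]=[C:6](Cl)[C@H:4]12`? It has a five-membered ring of O2, N7, C6, C4 and C9 that shares C4 and C9 with the six-membered ring, it carries no formal charges, and the chlorine remains on C6.

Gas phase, electronic energies, barriers from the complex of the two partners; the geometries come from B3LYP-D3(BJ)/def2-SVP. Counted from the separated molecules this step's barrier at B3LYP-D3(BJ)/def2-SVP is 1.0 kcal/mol: the two first bind to a complex 8.0 kcal/mol below them, and it is from that complex that the climb to the saddle point starts; so the barriers here count from it. Keep basis-set superposition in mind: with a double-zeta basis, partners that sit close use each other's basis functions, so the complex and the saddle point both come out a few kcal/mol too low relative to the separated molecules. At B3LYP-D3(BJ)/def2-SVP this step's barrier is 9.0 kcal/mol, at ωB97M-V/def2-TZVP 12.0 kcal/mol: a move by +3.0 kcal/mol. For that change the class's median is +2.7 kcal/mol over 1,474 steps computed alike; eight of ten lie between +1.7 kcal/mol and +3.5 kcal/mol; this step lies inside that span. What to allow for on a next step of this class computed alike: 1.0 kcal/mol around the barrier at B3LYP-D3(BJ)/def2-SVP with the class's median added, as in eight of ten or more of these steps. This step's own sum, 11.7 kcal/mol, misses its barrier at ωB97M-V/def2-TZVP by 0.3 kcal/mol: within the allowance; without the median added the miss is 3.0 kcal/mol; this step is one of the 1,474 steps counted.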